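The forecaster thought first of a sigmatropic shift in a diene with its two alkene ends three bonds apart. I start from the same drawing: `C[C@@:7](C(=O)C(F)(F)F)([CH2:6][CH:1]=[CH2:2])[CH:4]=[CH2:3]`. C7 is quaternary. It carries a methyl group, the trifluoroacetyl group, the vinyl arm C4 and C3, and the allyl arm that starts at C6. The target is `C/[C:7](C(=O)C(F)(F)F)=[CH:4]\[CH2:3][CH2:2][CH:1]=[CH2:6]`. I read off the changes. C2-C3 forms. C6-C7 breaks. C7-C4 rises to a double bond and C4-C3 drops to a single bond. C1-C6 rises to a double bond and C2-C1 drops to a single bond. Six reacting atoms, so a ring of six atoms at the saddle point, taken here in its chair form with the ketone carbonyl s-cis to the forming C7-C4 double bond.

Now the forecast, before I let any number in. The forecaster reasoned that the new alkene at C7 would end up conjugated with the ketone. It reasoned that this should make the reaction release energy and should put the barrier toward the easier end of what rearrangements of this kind need. The forecaster argued that the acyl group would stabilise radical character on C7, so it expected the bond to C6 to be stretched further than in a tight saddle point. The forecaster thought that the new bond would also be long, since it judged that two unsubstituted terminal carbons would gain little from bonding early. With both bonds expected to change in company, the forecaster concluded that the saddle point should lie in the middle of the path.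

I move to the calculation and take geometry before energy. The new bond comes up as C2-C3 at 2.27 Å at the transition state. The forecast of 2.25 Å for C2-C3 came out 0.02 Å too short, which counts as a hit. I commit to that and go to the other bond. It starts as C6-C7 at 1.58 Å at the reactant end of the path. At the saddle point I find C6-C7 at 2.21 Å at the transition state. On this length, the forecast of 2.15 Å for C6-C7 came out 0.06 Å too short, which counts as a hit.

Next question: how high is the climb? I need a convention for that: barriers are counted from the reactant at its lowest located minimum; unless something else is named they are given in electronic energy with zero-point energy, in the gas phase, at ωB97M-V/def2-TZVP//B3LYP-D3(BJ)/def2-SVP. The optimised chair structure has a single imaginary frequency of 418i cm-1. The computed climb is a barrier of 33.1 kcal/mol in electronic energy with zero-point energy above the reactant at its lowest located minimum at ωB97M-V/def2-TZVP//B3LYP-D3(BJ)/def2-SVP in the gas phase. The blind forecast of 29.0 kcal/mol for the barrier in electronic energy with zero-point energy above the reactant at its lowest located minimum at ωB97M-V/def2-TZVP//B3LYP-D3(BJ)/def2-SVP in the gas phase came out 4.1 kcal/mol too low. The other side of the path gives a -5.4 kcal/mol reaction energy in electronic energy with zero-point energy between the separate, relaxed molecules of the two sides at ωB97M-V/def2-TZVP//B3LYP-D3(BJ)/def2-SVP in the gas phase.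

Last question: where on the path does the saddle point stand? I want bond orders for this, and a word on what they mean: the bond orders are of Wiberg's kind, in the IAO basis and the charges are IAO charges, at B3LYP-D3(BJ)/def2-SVP. The two sigma bonds appear as C2-C3 with a bond order of 0.35 at the transition state and C6-C7 with a bond order of 0.37. Turned into progress, C2-C3 has made 35% of its change in bond order, and C6-C7 has made 59% of its change in bond order. I note that on average the two forming and breaking bonds stand at 47% of their change in bond order. As to the position, the blind forecast that the transition state would be central holds: the transition state is central.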